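The forecaster could see the structures of the step, the list of bonds that change, the level and the medium, and it could see no number of the calculation. The step as drawn is this: `CC(=O)N(C)[C:3]1=[C:2](C)[CH2:8][N:7]=[N:4][CH2:1]1>>CC(=O)N(C)[C:3]([C:2](C)=[CH2:8])=[CH2:1].[N:7]#[N:4]`.

The step drawn here, read from left to right, is a retro-Diels-Alder loss of dinitrogen from a 3,6-dihydropyridazine to a diene.

What do the structures show? The ring has six atoms: C1, N4, N7, C8, C2 and C3. N4 and N7 are joined by a double bond, and so are C2 and C3. C1 and C8 are methylene carbons, each bonded to one ring nitrogen. C2 bears a methyl group, and C3 bears an amide nitrogen that also carries a methyl group and an acetyl group. C8-N7 and C1-N4 break. C8-C2 and C3-C1 each rise to a double bond, C2-C3 drops to a single bond, and N4-N7 becomes the triple bond of dinitrogen. What remains of the carbon frame is a diene with the methyl group and the amide group on its two inner carbons.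

Where on the path should the transition state lie? The forecaster reasoned that the stable dinitrogen and the new conjugated diene would make the step strongly exergonic. It concluded that the transition state would be early, with the breaking bonds only moderately stretched.

Should the two breaking bonds differ? The forecaster reasoned that the amide nitrogen on C3 would stabilise partial positive character at C3. It expected slightly greater progress at C1-N4 than at C8-N7. It expected C1-N4 to be the longer of the two at the transition state.

How high should the barrier be? The forecaster judged that a ring of this kind should lose dinitrogen readily. It expected the methyl group and the amide nitrogen to stabilise the developing diene. It reasoned that this help would ease the barrier further.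

The calculation takes up the lengths of the breaking bonds. The path starts with C8-N7 at 1.50 Å at the reactant end of the path and C1-N4 at 1.50 Å. The saddle point then shows C8-N7 at 1.85 Å at the transition state. The forecast of 2.05 Å for C8-N7 is 0.20 Å longer than the calculated value. Across the ring, the optimised structure has C1-N4 at 1.85 Å. The forecast of 2.15 Å for C1-N4 is 0.30 Å longer than the calculated value. Set side by side, C8-N7 at the transition state, 1.85 Å, and C1-N4, 1.85 Å, are about the same.

By bond order is meant the Wiberg bond order in the IAO basis, by charge the IAO charge, at B3LYP-D3(BJ)/def2-SVP. The saddle point carries a bond order of 0.57 for C8-N7 at the transition state and a bond order of 0.57 for C1-N4. The two outer carbon-carbon bonds of the diene stand with a bond order of 1.28 for C8-C2 and a bond order of 1.27 for C3-C1. The remaining two bonds of the ring show a bond order of 2.37 for N4-N7 and a bond order of 1.48 for C2-C3. On average the two breaking bonds stand at 40% of their change in bond order. The blind forecast that the transition state would be early does not hold: the transition state is central.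

Do C1-N4 and C8-N7 keep pace with each other? C1-N4 and C8-N7 are about equally far along at the transition state, with a synchronicity of 1.00 at the transition state. Along the path C1-N4 and C8-N7 change together, and the path runs in one stage.

What remains is the energy of the step. What follows is free energy (low modes after Grimme, 1 atm) at ωB97M-V/def2-TZVP on geometries from B3LYP-D3(BJ)/def2-SVP in the gas phase wherever nothing else is named, with each barrier counted from the reactant at its lowest located minimum. Between the two sides of the step stands a -50.2 kcal/mol reaction energy in free energy (low modes after Grimme, 1 atm) between the separate, relaxed molecules of the two sides at ωB97M-V/def2-TZVP//B3LYP-D3(BJ)/def2-SVP in the gas phase. The climb out of the ring comes to light as a barrier in free energy (low modes after Grimme, 1 atm) above the reactant at its lowest located minimum at ωB97M-V/def2-TZVP//B3LYP-D3(BJ)/def2-SVP in the gas phase that comes to 12.2 kcal/mol. The blind forecast of 22.0 kcal/mol for the barrier in free energy (low modes after Grimme, 1 atm) above the reactant at its lowest located minimum at ωB97M-V/def2-TZVP//B3LYP-D3(BJ)/def2-SVP in the gas phase lies 9.8 kcal/mol over the calculated value.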